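Which bonds change in `C[C:6]1=[C:1](c2ccccc2F)[C@H:8]2CC[C@@H:7]1[C:3]2=[O:9]>>C[C:6]1=[CH:7]CC[CH:8]=[C:1]1c1ccccc1F.[C-:3]#[O+:9]`, how far have they come at the transition state, and how high is the barrier?

The reactant is a bicyclic ketone: a six-membered carbocycle spanned by a carbonyl bridge. The step drawn here, read from left to right, is a cheletropic loss of carbon monoxide from a cyclic ketone to a diene. Two bonds break, C8-C3 and C7-C3, and these tie the bridge carbon C3 to the two bridgeheads. C1-C6 drops to a single bond, while C8-C1 and C6-C7 each rise to a double bond and C3-O9 rises to a triple bond. C8 stands next to C1, which bears the fluorophenyl group, and C7 stands next to C6, which bears the methyl group. Do the two breaking bonds, flanked by different neighbours, stretch alike?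

The optimised reactant has a C8-C3 distance of 1.54 Å at the reactant end of the path and a C7-C3 distance of 1.54 Å. How long are these bonds at the transition state? The calculation finds lengths of 2.04 Å for C8-C3 and 2.16 Å for C7-C3 at the transition state. Bond orders are Wiberg bond orders in the IAO basis and charges are IAO charges, at B3LYP-D3(BJ)/def2-SVP. How far has each bond come? C8-C3 stands at 53% of its change in bond order at the transition state, and C7-C3 stands at 61% of its change in bond order. The two breaking bonds have made 57% of their change in bond order on average, and the transition state is central. Along the path the bonds change in one stage, with a synchronicity of 0.93 at the transition state.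

What has happened meanwhile in the ring and in the departing carbonyl unit? The structure has a bond order of 1.33 for C8-C1 at the transition state, a bond order of 1.40 for C6-C7 and a bond order of 1.33 for C1-C6, and the carbonyl unit shows a bond order of 2.21 for C3-O9. How does the departing carbon respond in charge? The path starts with C3 with a charge of 0.40 e at the reactant end of the path and reaches C3 with a charge of 0.18 e at the transition state.

How high is the pass, and where does the step end? The level is M06-2X/def2-TZVP//B3LYP-D3(BJ)/def2-SVP in the gas phase, the energies are given in free energy (harmonic, 1 atm) and a barrier is counted from the reactant at its lowest located minimum, unless something else is named. The climb comes out as a barrier of 33.9 kcal/mol in free energy (harmonic, 1 atm) above the reactant at its lowest located minimum at M06-2X/def2-TZVP//B3LYP-D3(BJ)/def2-SVP in the gas phase. The step closes with a reaction energy that comes to -6.7 kcal/mol in free energy (harmonic, 1 atm) between the separate, relaxed molecules of the two sides at M06-2X/def2-TZVP//B3LYP-D3(BJ)/def2-SVP in the gas phase.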